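Two dienes are drawn, `[CH2:8]=[CH:2]/[CH:5]=[CH:7]/C(F)(F)F` and `[CH2:8]=[CH:2]/[CH:5]=[CH:7]/C`, and each meets the same imide, `O=C1[CH:9]=[CH:1]C(=O)N1C1CC1`. What can be read off before any calculation? The diene chain runs C8, C2, C5, C7, and the one difference is the group on C7: trifluoromethyl in one member, methyl in the other. C1 and C9 are the double-bonded carbons of the imide, each next to a carbonyl group. C7-C1 forms and C8-C9 forms. The changed group sits directly on an atom that gains a bond.

The forecaster reasoned that the two carbonyl groups would make the imide double bond strongly electron-poor. The diene would then act as the electron donor. A methyl group on C7 should feed electron density into the diene; a trifluoromethyl group should pull density out of it. Any loss of donor strength should be felt directly in the barrier. The forecaster also thought the trifluoromethyl group would add some cost in the endo approach. The forecaster expected the methyl member to have the lower barrier and expected a definite gap between the two barriers.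

What follows is electronic energy at ωB97M-V/def2-TZVP on geometries from B3LYP-D3(BJ)/def2-SVP in the gas phase wherever nothing else is named, with each barrier counted from the separated molecules. On the order of the two barriers, the blind forecast that the methyl member would have the lower barrier holds: the barrier in electronic energy above the separated molecules at ωB97M-V/def2-TZVP//B3LYP-D3(BJ)/def2-SVP in the gas phase for the methyl member, 10.4 kcal/mol, is lower than that for the trifluoromethyl member, 13.3 kcal/mol. How wide is the gap? In the calculation, the barrier in electronic energy above the separated molecules at ωB97M-V/def2-TZVP//B3LYP-D3(BJ)/def2-SVP in the gas phase of the trifluoromethyl member lies 2.9 kcal/mol above that of the methyl member. On that figure, the blind forecast of 4.0 kcal/mol for the gap by which the methyl member would lie below the other, both barriers taken in electronic energy above the separated molecules at ωB97M-V/def2-TZVP//B3LYP-D3(BJ)/def2-SVP in the gas phase, came out 1.1 kcal/mol too large, which counts as a hit.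

What happens at the transition states, where the reacting atoms form a ring of six atoms, endo in both members? The bond at the changed carbon is C7-C1, and the other new bond is C8-C9. How long are they with the trifluoromethyl group in place? The optimised structure has it that C8-C9 at the transition state of the trifluoromethyl member, 2.22 Å, is shorter than C7-C1, 2.32 Å. And with the methyl group? There, C8-C9 at the transition state of the methyl member, 2.21 Å, is shorter than C7-C1, 2.34 Å. The bond orders are of Wiberg's kind, in the IAO basis, at B3LYP-D3(BJ)/def2-SVP. Set side by side, the two members are about the same in the C8-C9 distance, the C7-C1 distance, the share of its change in bond order that C8-C9 has made and the share of its change in bond order that C7-C1 has made, all at the transition state. How do the two bonds stand against each other in the trifluoromethyl member? By bond order, at the transition state of the trifluoromethyl member, C8-C9 and C7-C1 are about equally far along. And where on the path does the saddle point stand? The transition state is early in both members.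

Where does the step end? The calculation finds that the reaction energy in electronic energy between the separate, relaxed molecules of the two sides at ωB97M-V/def2-TZVP//B3LYP-D3(BJ)/def2-SVP in the gas phase for the methyl member, -48.4 kcal/mol, and that for the trifluoromethyl member, -48.1 kcal/mol, are about the same. How far does the gap between the barriers hang on the method? The barrier in electronic energy above the separated molecules at B3LYP-D3(BJ)/def2-SVP in the gas phase for the trifluoromethyl member, 5.5 kcal/mol, is higher than that for the methyl member, 3.4 kcal/mol.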